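In the reaction `C1C[N+:9]([O-:4])=[CH:8]C1.COC[C:5]#[N:3]>>COC[C:5]1=[N:3][C@H:8]2CCC[N:9]2[O:4]1`, C8 carries one hydrogen and a methylene group of its ring, N9 carries O4 and a second methylene group of the same ring, and C5 carries a methylene group with a methoxy group on it. As drawn, from left to right, this step is a 1,3-dipolar cycloaddition of a nitrone to a nitrile.

The nitrone is a ring of five atoms: N9, C8 and three methylene groups. C8 and N9 share a double bond within that ring, and O4 stands on N9 outside it. N9 bears a formal positive charge and O4 a formal negative charge. The nitrile is an open chain. N3 is its terminal atom, joined to C5 by a triple bond, and one methylene group separates C5 from the methoxy oxygen.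

Two bonds form between the molecules. C8-N3 forms between the ring carbon of the nitrone and the terminal nitrogen of the nitrile. O4-C5 forms between the nitrone oxygen and the nitrile carbon. C8-N9 drops to a single bond, and N3-C5 drops to a double bond. O4-N9 is drawn single on both sides of the arrow. At the saddle point, the reacting atoms C8, N3, C5, O4 and N9 form a ring of five atoms.

The product holds a new ring of five atoms, which shares C8-N9 with the ring of the nitrone. In it, C5 bears the methoxymethyl group, and C8 is drawn as a defined stereocentre that keeps its hydrogen. N9 and O4 bear no formal charge.

In this class two molecules meet at the saddle point; level, geometries and harmonic frequencies: B3LYP-D3(BJ)/def2-SVP, gas phase; both barriers count from the separated molecules. Added here is the change in zero-point energy, the energy that a molecule's vibrations keep even at absolute zero. This reaction's barrier: 6.5 kcal/mol in electronic energy, 7.9 kcal/mol with zero-point energy; the correction is +1.4 kcal/mol. 49 reactions counted for the class: a median correction of +1.5 kcal/mol, four in five between +1.1 kcal/mol and +1.7 kcal/mol. For a further reaction of the class: its electronic barrier plus 1.5 kcal/mol, margin 0.4 kcal/mol: enough in at least four of five counted reactions. This reaction's own sum, 8.0 kcal/mol, misses the computed 7.9 kcal/mol by 0.1 kcal/mol: inside the margin.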